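`C[C:1](=[O:6])[CH:10]=[C:2]=[O:9].CCOC(=O)[C:3]#[CH:7]`

Two bonds have to be made here, O6-C3 and C2-C7, and no atom leaves either partner. The reaction as drawn is `C[C:1](=[O:6])[CH:10]=[C:2]=[O:9].CCOC(=O)[C:3]#[CH:7]>>CCOC(=O)[c:3]1[o:6][c:1](C)[cH:10][c:2](=[O:9])[cH:7]1`. As drawn, from left to right, this step is a [4+2] cycloaddition of an alpha-oxoketene with an alkyne to a 4H-pyran-4-one.

Start with the left-hand partner. C2 is the ketene carbon, double-bonded to O9 and to C10. C10 carries one hydrogen and is joined to C1, and C1 holds O6 as a ketone oxygen along with a methyl group. In the alkyne, C3 carries the ester group and C7 carries the hydrogen. So O6-C3 joins the ketone oxygen to the alkyne carbon that bears the ester, and C2-C7 joins the ketene carbon to the alkyne carbon that bears the hydrogen.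

The product as drawn holds a six-membered ring, and the ester group and the methyl group are on the two carbons next to the ring oxygen. Written with plain single and double bonds, that ring tells you what else has to shift. O6-C1 drops to a single bond. C10-C2 drops to a single bond. C1-C10 gains double-bond character. C3-C7 goes from a triple bond to a double bond. O9 remains on C2 as the ring's carbonyl oxygen.

For anyone planning to run this, two things remain open: where the transition state lies on the path, and how much energy the climb costs. Both need the calculation. What follows is electronic energy at B3LYP-D3(BJ)/def2-SVP in the gas phase wherever nothing else is named, with each barrier counted from the complex of the two partners. By bond order is meant the Wiberg bond order in the IAO basis. Along the path the bonds change in one stage.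

Where does the transition state lie? The transition state lies at 32% of the stretch of the path in which the bonds change. How high does it stand? The calculation gives a barrier of 21.9 kcal/mol in electronic energy above the complex of the two partners at B3LYP-D3(BJ)/def2-SVP in the gas phase. Beside it stands a barrier of 27.8 kcal/mol in electronic energy above the complex of the two partners at ωB97M-V/def2-TZVP//B3LYP-D3(BJ)/def2-SVP in the gas phase. How far have the two forming bonds come there? The two forming bonds have made 25% of their change in bond order at the transition state, on average: by that measure (under 40% early, over 60% late) it is early; where it lies on the way, in per cent of the stretch, is another measure.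

Further along, what do O6-C3 and C2-C7 look like? At 49% of the stretch of the path in which the bonds change the electronic energy at B3LYP-D3(BJ)/def2-SVP in the gas phase is 16.5 kcal/mol above the complex of the two partners, with O6-C3 at 2.07 Å (bond order 0.39), C2-C7 at 1.83 Å (0.62). Where do O6-C3 and C2-C7 stand in the last part of the stretch? At 98% of that stretch the energy is -36.1 kcal/mol, with O6-C3 at 1.46 Å (bond order 0.99), C2-C7 at 1.51 Å (1.02). At 98% of that stretch the path is not yet at its end: the energy there lies 23.5 kcal/mol above the minimum at the product end of the path. The step as a whole has a -59.6 kcal/mol reaction energy in electronic energy between the minima at the two ends of the path at B3LYP-D3(BJ)/def2-SVP in the gas phase.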